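Notes to self on the loss of carbon dioxide from the bicyclic lactone `O=C1O[C@H]2C[C@@H]12`, labelled `O=[C:1]1[O:6][C@H:3]2C[C@@H:9]12`.

What the drawing shows. There is a four-membered lactone ring made of C1, O6, C3 and C9. C1 is the carbonyl carbon: it carries the outside oxygen as a double bond and is joined to the ring oxygen O6 and to C9. O6 is joined to C3. C3 and C9 are bonded to each other, and both are also bonded to one methylene carbon, so a three-membered carbon ring shares the C3-C9 edge with the lactone ring. C3 and C9 each carry one hydrogen and are stereocentres.

The products are `[CH:9]1=[CH:3]C1` and `O=[C:1]=[O:6]`. To get there, C1-C9 breaks and O6-C3 breaks. C3-C9 rises to a double bond and C1-O6 rises to a double bond. All four reacting atoms are the lactone ring itself, so the transition state is a ring of four atoms. The methylene carbon and the outside oxygen keep their bonds as drawn.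

Questions for the walk along the path. How many stages does the path have? Where on it does the transition state lie? Which of the two breaking bonds has come further there? How high is the barrier?

Conventions, so I do not mix things up later: the level is B3LYP-D3(BJ)/def2-SVP in the gas phase and the energies are given in electronic energy, unless something else is named; a barrier is counted from the minimum at the reactant end of the path. Also, charges are IAO charges and bond orders are Wiberg bond orders in the IAO basis.

On the overall shape, the path has a single stage.

Now the walk, starting on the reactant side. The things to look at are the two ring bonds that have to go, the one at the oxygen and the one at the carbonyl carbon. The calculation finds that 25% into the stretch of the path in which the bonds change, the electronic energy at B3LYP-D3(BJ)/def2-SVP in the gas phase stands at 30.2 kcal/mol above the minimum at the reactant end of the path; C1-C9 is 1.57 Å long (bond order 0.88), O6-C3 is 1.93 Å long (0.69).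

Next thing to locate is the top. According to the calculation, the transition state lies at 59% of the stretch of the path in which the bonds change. By the same measure, judged by how far the bond changes have come, the transition state is late. For the two breaking bonds compared with each other, at the transition state, O6-C3 is further along than C1-C9.

How high is that top? The calculation gives a barrier of 49.8 kcal/mol in electronic energy above the minimum at the reactant end of the path at B3LYP-D3(BJ)/def2-SVP in the gas phase. With the second functional on the same geometries it gives a barrier of 54.7 kcal/mol in electronic energy above the minimum at the reactant end of the path at ωB97M-V/def2-TZVP//B3LYP-D3(BJ)/def2-SVP in the gas phase.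

Then the far side, close to the product end, where the same two contacts between the two fragments are worth checking again. The calculation finds that 95% into the stretch of the path in which the bonds change, the electronic energy at B3LYP-D3(BJ)/def2-SVP in the gas phase stands at 28.5 kcal/mol above the minimum at the reactant end of the path; C1-C9 is 2.20 Å long (bond order 0.10), O6-C3 is 2.34 Å long (0.03).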